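Problem as set: for the step `C=[C:5](C[CH3:3])[O:2]O>>C=[C:5]1C[CH2:3]1.O[OH:2]`, what is the barrier and what is the reaction energy? The convention for the answer: unless something else is named, an energy here is an electronic energy at B3LYP-D3/TZVP in the gas phase, and a barrier is counted from the reactant as the data set optimised it on its own. The RGD1 data set gives the energies, at B3LYP-D3/TZVP; ours, on the set's geometries, are the bond orders and charges, at B3LYP-D3(BJ)/def2-SVP; the set assigned the saddle point to this reaction with a trained classifier, and it reports no path followed from it at a DFT level.

Solution, reading the structures before anything else. The reactant `C=[C:5](C[CH3:3])[O:2]O` has a vinylic carbon, C5, that carries a terminal methylene group, a hydroperoxy group through O2, and an ethyl group whose terminal carbon is C3. The products are `C=[C:5]1C[CH2:3]1` and `O[OH:2]`. Four bonds change. C5-O2 breaks and C3-H3 breaks. C3-C5 forms and O2-H3 forms. C3 and C5 are separated by one methylene carbon, so the new carbon-carbon bond closes a three-membered ring. The reacting atoms C5, O2, H3 and C3 make a ring of four atoms at the saddle point. The whole hydroperoxy group leaves with the former H3 attached to O2.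

How high should the barrier be? The forecaster pictured a four-center elimination fused to a forming small ring and thought that nothing in it would offer relief. It reasoned that the hydrogen would have to pass between carbon and oxygen at a sharply bent angle. It reasoned too that breaking the bond from a double-bonded carbon to oxygen would cost some conjugative stabilisation. The forecaster concluded that the barrier should lie somewhat above what it thought typical of thermal four-center eliminations from saturated chains.

For this case the calculation gives a 106.4 kcal/mol barrier in electronic energy at B3LYP-D3/TZVP in the gas phase (above the reactant as the data set optimised it on its own). On the barrier: the blind forecast of 66.0 kcal/mol for the barrier in electronic energy at B3LYP-D3/TZVP in the gas phase (above the reactant as the data set optimised it on its own) came out 40.4 kcal/mol too low. That is the number I want to remember from this one.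

Next question is the energy balance between the two sides. The calculation gives a 40.8 kcal/mol reaction energy in electronic energy at B3LYP-D3/TZVP in the gas phase (between the molecules of the two sides, each as the data set optimised it on its own). For the back reaction, hydrogen peroxide adding to the ring, the calculation gives a reverse barrier in electronic energy at B3LYP-D3/TZVP in the gas phase (above the separate products, each as the data set optimised it on its own) that comes to 65.6 kcal/mol.

Where does H3 sit at the saddle point? The forecaster expected a late transition state, since it thought the product-like features would cost the most. It expected C3-H3 to be stretched a good deal and O2-H3 to be substantially formed, with the hydrogen leaning toward oxygen. The geometry from the calculation shows C3-C5 at 1.90 Å and O2-H3 at 1.37 Å and C3-H3 at 1.29 Å and C5-O2 at 2.23 Å at the transition state. On the bond from oxygen to hydrogen: the forecast of 1.28 Å for O2-H3 came out 0.09 Å too short, which counts as a hit. On the bond from carbon to hydrogen: the forecast of 1.42 Å for C3-H3 came out 0.13 Å too long, which counts as a hit. Even so, the guess that the hydrogen would lean toward oxygen did not hold, since it sits closer to carbon.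

How far has each bond changed? A note on definitions: bond orders are Wiberg bond orders in the IAO basis and charges are IAO charges, at B3LYP-D3(BJ)/def2-SVP on the data set's geometries. Among the breaking bonds, the bond order of C3-H3 at the transition state, 0.51, is larger than that of C5-O2, 0.29. Among the forming bonds, the bond order of O2-H3 at the transition state, 0.30, is smaller than that of C3-C5, 0.40. In shares of change: C5-O2 has made 71% of its change in bond order at the transition state, and C3-H3 has made 47% of its change in bond order. For the forming pair: C3-C5 has made 39% of its change in bond order, and O2-H3 has made 35% of its change in bond order. The bond to the leaving group stands out here: C5-O2 is further along than C3-C5 at the transition state, and at the transition state, C5-O2 is further along than O2-H3. Over the whole set, the four forming and breaking bonds have made 48% of their change in bond order on average at the transition state, and the transition state is central.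

What do the charges say about the four-membered ring? The calculation puts a charge of -0.43 e on O2 at the transition state and a charge of 0.22 e on C5. On the other two ring atoms it puts a charge of -0.41 e on C3 and a charge of 0.27 e on H3.

Answer: a barrier of 106.4 kcal/mol in electronic energy at B3LYP-D3/TZVP in the gas phase (above the reactant as the data set optimised it on its own); a reaction energy of 40.8 kcal/mol in electronic energy at B3LYP-D3/TZVP in the gas phase (between the molecules of the two sides, each as the data set optimised it on its own).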